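Exam question: trace the step `CC[N+:6](=[CH2:2])[C-:1](C#N)[C:7](C(F)(F)F)=[O:8]>>CC[N:6]1[CH2:2][O:8][C:7](C(F)(F)F)=[C:1]1C#N` along its path from the reactant end to the product end, and state the barrier.

At the reactant end of the path the atoms stand as drawn on the left. N6 carries the ethyl group and bears the positive formal charge. It is joined to C2, a methylene end, by a double bond and to C1 by a single bond. C1 bears the negative formal charge and holds the cyano group and a single bond to C7. C7 carries the trifluoromethyl group and a double bond to O8. The chain C2, N6, C1, C7, O8 has C2 and O8 at its two ends, and these two atoms share no bond in the reactant.

As drawn, from left to right, this step is a ring closure of an acyl azomethine ylide to a 4-oxazoline.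

The right side of the drawing shows O8 joined to C2. The ring in the product as drawn has five members. The ethyl group, the cyano group and the trifluoromethyl group stay on N6, C1 and C7, and both formal charges are gone from the drawing. C2-O8 forms in this step, and no bond breaks as drawn. Reading the two sides against each other, C1-C7 rises to a double bond and C7-O8 drops to a single bond. N6-C2 drops to a single bond as well, which leaves N6 with three single bonds.

Open are the height of the barrier, the place of the transition state and the progress of C2-O8. For the energies of the path, unless something else is named, barriers are counted from the minimum at the reactant end of the path and given in electronic energy, in the gas phase, at B3LYP-D3(BJ)/def2-SVP. For the bonds, the bond orders are of Wiberg's kind, in the IAO basis and the charges are IAO charges.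

On the path, the bond to look at is C2-O8, the link between the methylene carbon C2 and the oxygen O8. The point at 23% of the stretch of the path in which the bonds change has an electronic energy at B3LYP-D3(BJ)/def2-SVP in the gas phase of 8.9 kcal/mol above the minimum at the reactant end of the path, with 2.21 Å for C2-O8 (bond order 0.23).

Where does the transition state lie? The transition state comes at 49% of the stretch of the path in which the bonds change.

How far has the bond change come there? Judged by how far the bond change has come at the transition state, 38% (under 40% early, over 60% late), the transition state is early; the per cent of the stretch says where it lies on the way, which is another measure.

And where is C2-O8 half changed? C2-O8 is half changed at 59% of the stretch of the path in which the bonds change.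

How high is the barrier at the transition state? The calculation gives a 10.2 kcal/mol barrier at B3LYP-D3(BJ)/def2-SVP in the gas phase, in electronic energy, above the minimum at the reactant end of the path and an 8.7 kcal/mol barrier at ωB97M-V/def2-TZVP//B3LYP-D3(BJ)/def2-SVP in the gas phase, in electronic energy, above the minimum at the reactant end of the path. The path has a single stage.

The atoms to look at next are C2 and O8 once more. The point at 97% of the stretch of the path in which the bonds change has an electronic energy at B3LYP-D3(BJ)/def2-SVP in the gas phase of 1.6 kcal/mol above the minimum at the reactant end of the path, with 1.50 Å for C2-O8 (bond order 0.85).

The path goes on beyond the point at 97% of that stretch: the energy there is still 2.3 kcal/mol above the minimum at the product end of the path. The step comes out with a reaction energy of -0.7 kcal/mol at B3LYP-D3(BJ)/def2-SVP in the gas phase, in electronic energy, between the minima at the two ends of the path.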